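`C[C:5]1=[CH:8][C@@:9]2(C3CCCC3)[N:11]=[N:4][C@@H:2]1[N:6]=[N:3]2`

C9 carries a cyclopentyl group. C2 carries a hydrogen, and its neighbour C5 carries a methyl group. C8, the other carbon of the double bond, carries a hydrogen and sits next to C9. I write the step down: `C[C:5]1=[CH:8][C@@:9]2(C3CCCC3)[N:11]=[N:4][C@@H:2]1[N:6]=[N:3]2>>C[c:5]1[cH:2][n:4][n:11][c:9](C2CCCC2)[cH:8]1.[N:3]#[N:6]`. As drawn, from left to right, this step is a retro-Diels-Alder loss of dinitrogen from the bicyclic adduct of an azine and an alkyne. Two bonds break, C2-N6 and N3-C9. N3 and N6 leave as dinitrogen. The six-membered ring of the product carries the methyl and cyclopentyl groups.

What should I expect from these structures? The forecaster reasoned that the nitrogen pair would gain a triple bond on leaving. It reasoned that the ring left behind would become aromatic in one move. The forecaster judged the methyl and cyclopentyl groups to be mild spectators. The forecaster pictured an early transition state, with both breaking bonds stretched in concert. It reasoned that the gains would be felt as soon as those bonds began to lengthen, so the barrier should be low. The same gains should make the step deeply exothermic.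

Now I commit to numbers. What follows is electronic energy at ωB97M-V/def2-TZVP on geometries from B3LYP-D3(BJ)/def2-SVP in the gas phase, with each barrier counted from the reactant at its lowest located minimum, wherever nothing else is named. For the climb I take a barrier that comes to 2.2 kcal/mol above the reactant at its lowest located minimum, in electronic energy at ωB97M-V/def2-TZVP//B3LYP-D3(BJ)/def2-SVP in the gas phase. The blind forecast of 7.0 kcal/mol for the barrier in electronic energy above the reactant at its lowest located minimum at ωB97M-V/def2-TZVP//B3LYP-D3(BJ)/def2-SVP in the gas phase proved 4.8 kcal/mol too high.

Next I go through the kinds of energy, one at a time. With zero-point energy I get a barrier that comes to 1.4 kcal/mol above the reactant at its lowest located minimum, in electronic energy with zero-point energy at ωB97M-V/def2-TZVP//B3LYP-D3(BJ)/def2-SVP in the gas phase. Enthalpy is my next stop, and there I write a barrier that comes to 1.4 kcal/mol above the reactant at its lowest located minimum, in enthalpy at ωB97M-V/def2-TZVP//B3LYP-D3(BJ)/def2-SVP in the gas phase. Free energy comes after that, and I settle on a barrier that comes to 1.3 kcal/mol above the reactant at its lowest located minimum, in free energy (harmonic, 1 atm) at ωB97M-V/def2-TZVP//B3LYP-D3(BJ)/def2-SVP in the gas phase. Going from electronic energy to free energy (harmonic, 1 atm) at B3LYP-D3(BJ)/def2-SVP in the gas phase moves the barrier, counted from the reactant at its lowest located minimum, by 0.9 kcal/mol: the two values count as about the same. Low modes are the next thing I treat, and I note a barrier that comes to 1.4 kcal/mol above the reactant at its lowest located minimum, in free energy (low modes after Grimme, 1 atm) at ωB97M-V/def2-TZVP//B3LYP-D3(BJ)/def2-SVP in the gas phase. A standard state is the reference concentration at which every dissolved species enters a free energy. Switching the harmonic free energy to the molar state, I have a barrier that comes to 1.3 kcal/mol above the reactant at its lowest located minimum, in free energy (harmonic, 1 M) at ωB97M-V/def2-TZVP//B3LYP-D3(BJ)/def2-SVP in the gas phase. With the low modes treated, the same switch brings a barrier that comes to 1.4 kcal/mol above the reactant at its lowest located minimum, in free energy (low modes after Grimme, 1 M) at ωB97M-V/def2-TZVP//B3LYP-D3(BJ)/def2-SVP in the gas phase.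

I still have to ask where the count starts. The minimum at the reactant end of the path is a starting point of its own. From that minimum I count a barrier that comes to 2.2 kcal/mol above the minimum at the reactant end of the path, in electronic energy at ωB97M-V/def2-TZVP//B3LYP-D3(BJ)/def2-SVP in the gas phase.

Now I follow the step to its end. The path closes with a -62.7 kcal/mol reaction energy between the minima at the two ends of the path, in electronic energy at ωB97M-V/def2-TZVP//B3LYP-D3(BJ)/def2-SVP in the gas phase. I also note a -61.9 kcal/mol reaction energy between the minima at the two ends of the path, in electronic energy at B3LYP-D3(BJ)/def2-SVP in the gas phase. The separated products give a -60.5 kcal/mol reaction energy between the separate, relaxed molecules of the two sides, in electronic energy at ωB97M-V/def2-TZVP//B3LYP-D3(BJ)/def2-SVP in the gas phase. The blind forecast of -62.0 kcal/mol for the reaction energy in electronic energy between the separate, relaxed molecules of the two sides at ωB97M-V/def2-TZVP//B3LYP-D3(BJ)/def2-SVP in the gas phase proved 1.5 kcal/mol too low, which counts as a hit.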